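`C/[CH:9]=[CH:4]/[CH2:2][Si:5](F)(F)F>>C[C@H:9]([CH:4]=[CH2:2])[Si:5](F)(F)F`

`C[Si](C)(C)/[CH:9]=[CH:4]/[CH2:2][Si:5](F)(F)F>>C[Si](C)(C)[C@H:9]([CH:4]=[CH2:2])[Si:5](F)(F)F`

As drawn, from left to right, either reaction is a 1,3-silyl shift of an allylsilane.

The methyl member and the trimethylsilyl member share the same working core: a three-carbon chain, C2, C4 and C9, with a trifluorosilyl group on its methylene end, C2. Si5 carries its three fluorines from start to finish. Each starting material is an open-chain alkene with the double bond between C4 and C9 and a single bond joining C2 to Si5. The bond changes are the same in both: Si5-C9 forms and Si5-C2 breaks. The double bond changes place with them, as C4-C9 drops to a single bond and C2-C4 rises to a double bond.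

The one group that differs stands on C9. In the methyl member it is a methyl group; in the trimethylsilyl member it is a trimethylsilyl group, attached through its own silicon atom. That puts the changed group directly on a reacting atom, the carbon that takes up Si5. Each product has a terminal vinyl group made of C2 and C4. Its C9 is a stereocentre holding that vinyl group, Si5, one hydrogen and the varied group.

Gaps of 1.0 kcal/mol or less are left uncalled; the barriers are given in electronic energy, in the gas phase; either member's barrier starts from the reactant at its lowest located minimum; no structure is optimised anew for either level: the geometries are those of B3LYP-D3(BJ)/def2-SVP.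

The methyl member comes to a barrier of 46.4 kcal/mol at M06-2X/def2-TZVP, the trimethylsilyl member to one of 42.5 kcal/mol: the trimethylsilyl member has the lower barrier, by 3.9 kcal/mol.

At ωB97M-V/def2-TZVP the calculation gives 47.2 kcal/mol for the methyl member and 43.3 kcal/mol for the trimethylsilyl member; the trimethylsilyl member's is the lower by 3.9 kcal/mol.

Going from M06-2X/def2-TZVP to ωB97M-V/def2-TZVP, the barrier of the methyl member moves by +0.8 kcal/mol, that of the trimethylsilyl member by +0.8 kcal/mol: taken as the trimethylsilyl member's barrier less the methyl member's, the gap is -3.9 kcal/mol before the change and after, the same to the tenth.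

For the 257 pairs counted in this class, which 198 reactions make up, the median size of a barrier's move is 1.4 kcal/mol, that of a gap's move 0.2 kcal/mol; 0.6 kcal/mol or less is the move of eight gaps in ten; 161 of the pairs have a gap that is called at M06-2X/def2-TZVP: at ωB97M-V/def2-TZVP the order is kept in 148 of these, turned round in none and too close to call in 13; this pair is one of those counted.

For a further pair of this class, take the gap at M06-2X/def2-TZVP as the estimate of the gap at ωB97M-V/def2-TZVP, usually to within 0.6 kcal/mol; against a gap's 0.2 kcal/mol, a barrier's own median move is 1.4 kcal/mol: twice as much or more; how true either level is lies outside these numbers.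

Worked on this pair: a move of 0.0 kcal/mol, within the allowance of 0.6 kcal/mol; the pair's order holds: the trimethylsilyl member has the lower barrier at M06-2X/def2-TZVP and at ωB97M-V/def2-TZVP.

How often such an estimate holds was counted on some computed cases of the class; for further cases it may hold less often.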